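The bonds to make and to break can be read straight off the drawing: `C[Si](C)(C)[C:7](=[O:5])[CH:3]=[C:6]=[O:2].FC(F)(F)[CH:9]=[O:1]>>C[Si](C)(C)[C:7]1=[CH:3][C:6](=[O:2])[O:1][C@H:9](C(F)(F)F)[O:5]1`. The step drawn here, read from left to right, is a [4+2] cycloaddition of an alpha-oxoketene with a carbonyl compound to a 1,3-dioxin-4-one.

Two bonds have to be made, O5-C9 and C6-O1, and none has to be broken outright; the other changes that the drawing shows are changes of bond order. Take the silyl compound. C7 carries the trimethylsilyl group and the ketone oxygen O5, and a single bond ties it to C3, a carbon with one hydrogen. C3 is doubly bonded to C6, and C6 is doubly bonded to O2: C3, C6 and O2 are the ketene end of the molecule. The second molecule is trifluoroacetaldehyde: C9 bears one hydrogen and the trifluoromethyl group and is doubly bonded to O1. Neither molecule bears a formal charge.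

The four atoms O5, C7, C3 and C6 form a chain with O5 and C6 at its ends, and C9 and O1 are the two atoms that bridge those ends: O5 bonds to C9, and O1 bonds to C6. Along the chain the double bonds shift by one place: O5-C7 drops to a single bond, C7-C3 rises to a double bond, and C3-C6 drops to a single bond. In the aldehyde, C9-O1 drops to a single bond. O2 stays a carbonyl oxygen on C6 in the drawing.

The product is a six-membered ring of O5, C7, C3, C6, O1 and C9. In it C9 bears two ring oxygens, its hydrogen and the trifluoromethyl group, and is a stereocentre with one configuration drawn; C6 is an ester carbonyl carbon; C7 carries the trimethylsilyl group on the ring double bond.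

Electronic energies in the gas phase, barriers from the complex of the two partners; both levels on geometries from B3LYP-D3(BJ)/def2-SVP. The two molecules first bind to a complex that lies 9.7 kcal/mol below them at B3LYP-D3(BJ)/def2-SVP; the saddle point lies above that complex and 7.8 kcal/mol below the separated molecules: hence the barriers here count from the complex. The depth of the complex is no sharp number here: in a double-zeta basis close partners borrow each other's basis functions, and that lowers both the complex and the transition state by a few kcal/mol against the separated molecules. +2.7 kcal/mol: by so much this step's barrier moves from B3LYP-D3(BJ)/def2-SVP, 1.9 kcal/mol, to ωB97M-V/def2-TZVP, 4.6 kcal/mol. For that change the class's median is +3.2 kcal/mol over 248 steps computed alike; eight of ten lie between +2.1 kcal/mol and +3.8 kcal/mol; this step lies inside that span. The barrier at B3LYP-D3(BJ)/def2-SVP with the class's median added came within 1.1 kcal/mol of the barrier at ωB97M-V/def2-TZVP in eight of ten or more of these steps: allow for as much on a next step of the class. For this step the sum is 5.1 kcal/mol and the barrier at ωB97M-V/def2-TZVP 4.6 kcal/mol: 0.5 kcal/mol apart, within the allowance; with nothing added the two barriers lie 2.7 kcal/mol apart; this step is itself among the 248 steps counted.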